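The reactant end of the path holds two molecules, and every bond there is as drawn on the left of this scheme: `CC(=O)Oc1ccc([C:5]#[N+:2][S-:6])cc1.N#C[C:7]#[C:8]C#N>>CC(=O)Oc1ccc(-[c:5]2[n:2][s:6][c:8](C#N)[c:7]2C#N)cc1`. The first molecule is built on a benzene ring with two groups para to each other. One is an ester group, joined to the ring through its oxygen. The other is a chain of three atoms: C5 is attached to the ring, C5 is triply bonded to N2, and N2 is bonded to S6. N2 carries a formal positive charge and S6 a formal negative one. The second molecule is an alkyne, C7 triply bonded to C8, with one cyano group on each of the two carbons.

Two bonds form: C5-C7 and S6-C8. The product carries a five-membered ring of three carbons, one nitrogen and one sulfur. Its formal charges are gone, and both cyano groups and the ester group stay in place. C5-N2 and C7-C8 are drawn as triple bonds on the left and as ring bonds on the right. The step drawn here, read from left to right, is a 1,3-dipolar cycloaddition of a nitrile sulfide to an alkyne.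

To follow the atoms along the path, two conventions are needed. Unless something else is named, an energy here is an electronic energy at B3LYP-D3(BJ)/def2-SVP in the gas phase, and a barrier is counted from the complex of the two partners. The bond orders are of Wiberg's kind, in the IAO basis. How far is C5 from C7, and S6 from C8, close to the start of the stretch in which the bonds change? In the calculation, 1% into the stretch of the path in which the bonds change, the electronic energy at B3LYP-D3(BJ)/def2-SVP in the gas phase stands at 4.8 kcal/mol above the complex of the two partners; C5-C7 is 2.83 Å long (bond order 0.04), S6-C8 is 2.79 Å long (0.11).

The same four atoms, C5, C7, S6 and C8, carry the next question. Where along the stretch does the transition state lie? The transition state comes at 33% of the stretch of the path in which the bonds change. Judged by how far the bond changes have come, the transition state is early.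

How high is that transition state? The calculation gives a barrier in electronic energy above the complex of the two partners at B3LYP-D3(BJ)/def2-SVP in the gas phase that comes to 9.0 kcal/mol. Beside it stands a barrier in electronic energy above the complex of the two partners at ωB97M-V/def2-TZVP//B3LYP-D3(BJ)/def2-SVP in the gas phase that comes to 8.7 kcal/mol. The path has a single stage.

The ring atoms C5, N2, S6, C8 and C7 are the ones to look at now. What lengths and bond orders do C5-C7 and S6-C8 reach at the close of the stretch? Along the computed path, 100% into the stretch of the path in which the bonds change, the electronic energy at B3LYP-D3(BJ)/def2-SVP in the gas phase stands at 51.7 kcal/mol below the complex of the two partners; C5-C7 is 1.51 Å long (bond order 1.14), S6-C8 is 1.83 Å long (1.10). The point at 100% of that stretch is not the path's end: its energy stands 17.1 kcal/mol above the minimum at the product end of the path. The step carries a reaction energy in electronic energy between the minima at the two ends of the path at B3LYP-D3(BJ)/def2-SVP in the gas phase that comes to -68.8 kcal/mol. For steps much like this one the more reliable ωB97M-V/def2-TZVP puts the reaction energy about 14 kcal/mol lower than B3LYP-D3(BJ)/def2-SVP does, which would make it about -83 kcal/mol for this step.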